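Two bonds have to be made in `CCOC(=O)[C:5]#[N+:2][S-:8].C[C:6](C)=[CH:4]C=O>>CCOC(=O)[C:5]1=[N:2][S:8][C@@H:4](C=O)[C:6]1(C)C`: C5-C6 and S8-C4. Two more bonds are drawn with a changed order: C5-N2 is triple on the left and double on the right, and C6-C4 drops to a single bond. Nothing beyond the drawing may be taken for granted yet, so what does the drawing itself say? In the first molecule C5, N2 and S8 stand in a row, with a formal positive charge on N2 and a formal negative charge on S8, and C5 carries the ester group. In the second molecule C6 carries two methyl groups, and C4 carries one hydrogen and the aldehyde group. N2 and S8 stay joined on both sides, and the formal charges are gone on the right. The ester group and the aldehyde group are drawn the same on both sides. The molecule on the right holds a five-membered ring with one nitrogen and one sulfur in it. The drawing also settles who meets whom: C5 meets the carbon with the two methyl groups, and S8 meets the carbon with the aldehyde group.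

The step drawn here, read from left to right, is a 1,3-dipolar cycloaddition of a nitrile sulfide to an alkene.

A drawing gives the two ends and leaves the road between them open. What has to be known about that road? Does it run through one stage or through several? Where on it does the transition state lie, and how high does it stand? And what do the two new contacts look like further along?

The level is B3LYP-D3(BJ)/def2-SVP in the gas phase and the energies are given in electronic energy, unless something else is named; a barrier is counted from the complex of the two partners. By bond order is meant the Wiberg bond order in the IAO basis.

Take the stages to begin with. In the calculation, the path has a single stage. Where, then, is the transition state? The transition state lies at 30% of the stretch of the path in which the bonds change. Judged by how far the bond changes have come, the transition state is early. A position says nothing on height, and height needs its own number. The calculation finds a barrier in electronic energy above the complex of the two partners at B3LYP-D3(BJ)/def2-SVP in the gas phase that comes to 14.9 kcal/mol. Beside it stands a barrier in electronic energy above the complex of the two partners at ωB97M-V/def2-TZVP//B3LYP-D3(BJ)/def2-SVP in the gas phase that comes to 16.9 kcal/mol.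

A sceptic now wants to see the molecule itself further along the path, and the things to inspect there are the two contacts that become ring bonds, with one distance and one bond order for each. 50% into the stretch of the path in which the bonds change, the electronic energy at B3LYP-D3(BJ)/def2-SVP in the gas phase stands at 9.7 kcal/mol above the complex of the two partners; C5-C6 is 1.91 Å long (bond order 0.64), S8-C4 is 2.66 Å long (0.42).

How do the same two contacts look at the last point of the stretch, and what is the energy there? 99% into that stretch the energy stands at -20.4 kcal/mol; C5-C6 is 1.56 Å long (bond order 0.95), S8-C4 is 2.08 Å long (0.83). The point at 99% of that stretch is not the path's end: its energy stands 8.8 kcal/mol above the minimum at the product end of the path. The step has a -29.2 kcal/mol reaction energy in electronic energy between the minima at the two ends of the path at B3LYP-D3(BJ)/def2-SVP in the gas phase. B3LYP-D3(BJ)/def2-SVP puts this step's reaction energy too high: on the same geometries ωB97M-V/def2-TZVP gives -43.3 kcal/mol.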